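Bonds to account for in `O=[C:8]=[CH:7]Cl.C1C[CH:2]=[CH:6]1>>O=[C:8]1[C@@H:7](Cl)[C@@H:2]2CC[C@H:6]12`: C7-C2 and C8-C6 form, C7-C8 drops to a single bond, and C6-C2 drops to a single bond. The step drawn here, read from left to right, is a [2+2] cycloaddition of a ketene with an alkene to a cyclobutanone. The ketene is `O=[C:8]=[CH:7]Cl`: C8 holds the oxygen by a double bond and is doubly bonded to C7 as well, and C7 bears a chlorine and a hydrogen. The alkene is `C1C[CH:2]=[CH:6]1`, a four-membered carbon ring with its double bond between C2 and C6; each of those two atoms bears one hydrogen, and the other two ring atoms are methylene groups. New in `O=[C:8]1[C@@H:7](Cl)[C@@H:2]2CC[C@H:6]12` is a second four-membered ring, C8, C7, C2, C6, fused to the old ring along C2-C6. C8 is now a ring ketone carbon, C7 a saturated ring carbon bearing chlorine and hydrogen, and C2 and C6 are the two fusion carbons. Barriers from the separated molecules, in electronic energy, in the gas phase, on geometries optimised at B3LYP-D3(BJ)/def2-SVP. 12.9 kcal/mol at B3LYP-D3(BJ)/def2-SVP, 14.9 kcal/mol at B3LYP-D3(BJ)/def2-TZVP: this step's barrier moves by +2.0 kcal/mol between the two. In its class 80 steps are computed alike, median move +2.8 kcal/mol; the middle eight tenths reach from +2.0 kcal/mol to +4.0 kcal/mol: this step lies at the lower edge of that span. What carries over to a next step computed alike is the barrier at B3LYP-D3(BJ)/def2-SVP plus the class's median, with an allowance of 1.2 kcal/mol, as an estimate of the barrier at B3LYP-D3(BJ)/def2-TZVP: in the class itself that held for eight of ten or more of the steps. Left as it stands, this step's 12.9 kcal/mol at B3LYP-D3(BJ)/def2-SVP lies 2.0 kcal/mol from its barrier at B3LYP-D3(BJ)/def2-TZVP; counting the median in, the sum is 15.7 kcal/mol, the distance 0.8 kcal/mol: within the allowance. This step is itself among the 80 steps counted.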